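The step, with its reacting atoms labelled, is `Cl[C:4]#[N+:6][O-:9].COC(=O)[C:7]1=[CH:5]C(=O)C=CC1=O>>COC(=O)[C@@:7]12C(=O)C=CC(=O)[C@@H:5]1[O:9][N:6]=[C:4]2Cl`.

The step drawn here, read from left to right, is a 1,3-dipolar cycloaddition of a nitrile oxide to an alkene.

What sits on the reacting atoms? Two molecules stand on the left. One is a chain of three atoms, C4, N6 and O9, with a chlorine on C4. C4-N6 is drawn as a triple bond, N6 bears a formal positive charge and O9 a formal negative charge.

The other molecule is a quinone: a six-membered carbon ring with two ketone carbonyl groups. Its reacting double bond is C7-C5. C7 bears a methyl ester group and C5 a hydrogen, and each of these two ring atoms is bonded to the carbon of one ketone carbonyl group.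

Which bonds are new on the right, where a single molecule stands? Two bonds form. C4-C7 joins the chlorine-bearing carbon to the ring carbon with the ester group, and O9-C5 joins the oxygen to the ring carbon with the hydrogen. With them a ring of five atoms closes, fused to the six-membered ring along C7-C5.

Which bonds are gone? No bond breaks as drawn. C7-C5 drops to a single bond. C4-N6, triple on the left, stands as a double bond on the right.

What else differs in the drawing? The formal charges on N6 and O9 are absent on the right. C7 and C5 are stereocentres there, each drawn with a defined configuration.

The geometries, the harmonic frequencies and the energies all come from one level, B3LYP-D3(BJ)/def2-SVP in the gas phase; in this class two molecules become one; a reaction energy here is the product side's energy less the reactant side's, taken between the separate, relaxed molecules of the two sides.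

The correction of this step is +3.1 kcal/mol: its reaction energy is -43.3 kcal/mol in electronic energy and -40.2 kcal/mol with zero-point energy.

The correction is a change in zero-point energy, the energy that every vibration keeps even at absolute zero: one molecule made from two has more vibrations than the two had together.

For the 22,029 computed steps of whatever class in which two molecules become one, the largest with 28 non-hydrogen atoms, +4.5 kcal/mol is the median correction, and from +3.4 kcal/mol to +5.6 kcal/mol lie four in five; a step of an unknown class can go by this: add 4.5 kcal/mol to its electronic reaction energy, give or take 1.1 kcal/mol. That count is mostly of cycloadditions, though, and a whole class of any kind can lie outside its margin.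

Within the class, over 1,539 counted steps, the correction has its median at +3.8 kcal/mol; +3.0 kcal/mol to +4.6 kcal/mol holds four of five; the step told here stands inside that range.

The finer rule puts the reaction energy with zero-point energy of a further step of the class at its electronic reaction energy plus 3.8 kcal/mol, margin 0.8 kcal/mol, that range's farthest reach from its median; the margins told here describe the correction's spread, not the reaction energy's accuracy.

This step by the coarser rule: -38.8 kcal/mol, against -40.2 kcal/mol from the calculation, a gap of 1.4 kcal/mol, outside that rule's margin of 1.1 kcal/mol.

By the class's rule the estimate is -43.3 kcal/mol plus 3.8 kcal/mol, or -39.5 kcal/mol: a gap of 0.7 kcal/mol to the computed -40.2 kcal/mol, inside that rule's margin of 0.8 kcal/mol; of the two the class's rule lands nearer. This step's electronic reaction energy is better taken from ωB97M-V/def2-TZVP, which on the same geometries gives -51.1 kcal/mol.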